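Let me look at the furan ring and what sits on it. I take the chloro member as my drawing: `Cl[c:8]1o[cH:2][cH:7][cH:6]1.N#C/[CH:3]=[CH:4]/Cl>>N#C[C@@H:3]1[C@:8]2(Cl)O[C@@H:2]([CH:7]=[CH:6]2)[C@H:4]1Cl`. C8 is a ring carbon next to the ring oxygen, and it carries the group that varies. C2 is the other ring carbon next to that oxygen, and it carries a hydrogen. C6 and C7 lie between them, each with a hydrogen. The partner is `N#C/[CH:3]=[CH:4]/Cl` in all four members. C3 bears the cyano group. C4 bears a chlorine. A double bond joins those two carbons.

Now the bonds. C8-C3 forms. C2-C4 forms. These are the two new bonds, and they tie the furan to its partner at both ends. C8-C6 drops to a single bond. C7-C2 drops to a single bond. C3-C4 drops to a single bond. C6-C7 rises to a double bond. I count the reacting atoms: C8, C6, C7, C2, C4, C3. That makes a ring of six atoms at the transition state, in every member. The ring oxygen stays in place and bridges C8 and C2 in the product, drawn here for the chloro member as `N#C[C@H]1[C@H](Cl)[C@@H]2C=C[C@@]1(Cl)O2`.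

What differs? The group on C8, and nothing else. `Cl[c:8]1[cH:6][cH:7][cH:2]o1` has a chlorine there, `CO[c:8]1[cH:6][cH:7][cH:2]o1` a methoxy group, `Br[c:8]1[cH:6][cH:7][cH:2]o1` a bromine and `CC[c:8]1[cH:6][cH:7][cH:2]o1` an ethyl group. The group sits directly on a reacting atom. That atom is the one that bonds to C3, the carbon with the cyano group. I sort the members by the atom attached to C8. The chloro and bromo members put a halogen there. The methoxy member puts an oxygen there. The ethyl member puts a carbon there.

What would a forecaster make of this from the structures alone? The forecaster reasoned that the cyano group would drain electron density from the double bond of the partner. It reasoned that the reaction should speed up as the furan became richer in electrons. The forecaster judged that the methoxy group would be the strongest donor through its oxygen lone pair. That member should have the lowest barrier. The ethyl group was thought to be a weaker donor that would come next. The forecaster expected that both halogens would deactivate the furan relative to the ethyl case. It thought that bromine would be the milder deactivator and that chlorine would withdraw more strongly. The chloro member should then have the highest barrier, with the bromo member just below it.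

Now I need energies. What follows is electronic energy at ωB97M-V/def2-TZVP on geometries from B3LYP-D3(BJ)/def2-SVP in the gas phase wherever nothing else is named, with each barrier counted from the separated molecules. The members are compared by their exo transition states, and the endo ones are left out. I go straight to the barriers. On the sequence of the four, the blind forecast that the barriers would rise in the order the methoxy member, the ethyl member, the bromo member and the chloro member holds as far as the calculation tells them apart: in rising order of the barrier in electronic energy above the separated molecules at ωB97M-V/def2-TZVP//B3LYP-D3(BJ)/def2-SVP in the gas phase: the methoxy member, 15.0 kcal/mol; the ethyl member, 17.3 kcal/mol; the chloro member, 21.0 kcal/mol, and the bromo member, 21.4 kcal/mol, about the same. In the calculation the series spans a range of 6.4 kcal/mol between the lowest and the highest value of the barrier in electronic energy above the separated molecules at ωB97M-V/def2-TZVP//B3LYP-D3(BJ)/def2-SVP in the gas phase in the series. For comparison, the computed series also has a range of 7.5 kcal/mol between the lowest and the highest value of the barrier in electronic energy above the separated molecules at B3LYP-D3(BJ)/def2-SVP in the gas phase in the series.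

Next I take the energy of the whole step. In rising order of the reaction energy in electronic energy between the separate, relaxed molecules of the two sides at ωB97M-V/def2-TZVP//B3LYP-D3(BJ)/def2-SVP in the gas phase: the methoxy member, -17.4 kcal/mol; the ethyl member, -16.0 kcal/mol, and the chloro member, -15.4 kcal/mol, and the bromo member, -15.2 kcal/mol, about the same.

Then I look inside the transition state. One definition comes in here: by bond order is meant the Wiberg bond order in the IAO basis, by charge the IAO charge, at B3LYP-D3(BJ)/def2-SVP. How far has C8-C3 come in each member? In rising order of the share of its change in bond order that C8-C3 has made at the transition state: the methoxy member, 15%; the ethyl member, 25%, and the bromo member, 29%, and the chloro member, 29%, about the same. And the other new bond, C2-C4? C2-C4 stands at 57% of its change in bond order at the transition state of the chloro member, and C2-C4 stands at 59% of its change in bond order at the transition state of the methoxy member. C2-C4 stands at 57% of its change in bond order at the transition state of the bromo member, and C2-C4 stands at 61% of its change in bond order at the transition state of the ethyl member. I set the two new bonds against each other in two members. At the transition state of the chloro member, C2-C4 is further along than C8-C3, and at the transition state of the methoxy member, C2-C4 is further along than C8-C3. Where does each transition state sit on the path? The transition state of the chloro member is central, and the transition state of the methoxy member is early. The transition state of the bromo member is central, and the transition state of the ethyl member is central.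

Now I turn to charges, beginning with C8, the carbon that bears the varied group. In rising order of the charge on C8 at the transition state: the bromo member, 0.12 e; the chloro member, 0.18 e; the ethyl member, 0.25 e; the methoxy member, 0.44 e. Does the charge on C8 go along with the barrier here?

Among the four members, in every pair that differs in both, the lower barrier in electronic energy above the separated molecules at ωB97M-V/def2-TZVP//B3LYP-D3(BJ)/def2-SVP in the gas phase goes with the more positive charge on C8 at the transition state.

Now C3, the carbon that bears the cyano group. There the calculation has C3 with a charge of -0.25 e at the transition state of the chloro member and C3 with a charge of -0.31 e at the transition state of the methoxy member. The other two members have C3 with a charge of -0.24 e at the transition state of the bromo member and C3 with a charge of -0.27 e at the transition state of the ethyl member. Does the charge on C3 go along with the barrier here?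

Among the four members, in every pair that differs in both, the lower barrier in electronic energy above the separated molecules at ωB97M-V/def2-TZVP//B3LYP-D3(BJ)/def2-SVP in the gas phase goes with the more negative charge on C3 at the transition state; in one further pair the barrier differs though that charge does not.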